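The forecaster could see the structures, the bonds that change, the level and the medium; it could see no number of the calculation. The drawn reaction is `CC(C)(C)O[C@@:4](Oc1ccccc1)([N@H+:9](CCC(c1ccccc1)c1ccccc1)Cc1ccccc1O)[O-:2].[O:3]=[c:7]1[nH:8]cccc1>>[N:9](Cc1ccccc1O)([C@:4](Oc1ccccc1)(OC(C)(C)C)[OH:2])CCC(c1ccccc1)c1ccccc1.[OH:3][c:7]1[n:8]cccc1`.

On the left, C4 carries O2, N9, a tert-butoxy group and a phenoxy group. O2 bears a formal negative charge, and N9, which bears H9, a formal positive one. In the pyridone ring, N8 bears H8, and C7 is doubly bonded to O3. On the right, O2 bears the former H8, O3 bears the former H9, and both formal charges are gone. The bonds O2-H8 and H9-O3 form, while N9-H9 and N8-H8 break.

In kind, the step is a proton relay through 2-pyridone which converts a zwitterionic tetrahedral adduct into the neutral form.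

How high should the barrier be? The forecaster reasoned that the charge-separated substrate would be poorly stabilised in the gas phase. It expected a strongly downhill step with an early, low barrier. The forecaster judged that little reorganisation would be needed, because both protons should begin in short contacts. It expected the zero-point loss of two stretching modes to lower the barrier further. Some entropy cost from tightening the ring might remain, the forecaster allowed, and it still expected a low barrier.

What should the two breaking bonds look like at the saddle point? The forecaster reasoned that O2 would be the strongest driving force. It expected H8 to have gone a good distance from N8 towards O2, with N8-H8 clearly stretched. The forecaster thought N9-H9 should be only moderately stretched. It reasoned that H9 would leave only once the pyridone carbonyl gained basicity from losing H8.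

Now the energies. Both energies and geometries were computed with OrbMol v2, a neural network potential. Barriers start from the starting minimum, in gas-phase free energy (Grimme's treatment of low modes, at 298 K and 1 atm); at the start of the path the molecules form one complex.

What separates the two sides of the step? The computation returns a reaction energy of 4.1 kcal/mol between the path's two minima, where the products stay together as one complex. At this level the step is uphill between those minima, so the guess of a strongly downhill step did not hold. To reach the saddle point, the reactants need a 5.5 kcal/mol barrier. The blind guess of 3.0 kcal/mol for the barrier proved 2.5 kcal/mol too low. Only one starting arrangement and conformer of the partners was followed.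

What do the two new bonds look like? The optimised product has O2-H8 at 0.99 Å at the end of the path and H9-O3 at 1.00 Å at the product end of the path. At the saddle point, O2-H8 in the transition state, 1.03 Å, is shorter than H9-O3, 1.29 Å.

How far has each bond changed there? Wiberg bond orders are those of GFN2-xTB. For the bonds that form, the saddle point shows O2-H8 with a bond order of 0.71 at the saddle point and H9-O3 with a bond order of 0.37. The two carbon-oxygen bonds on the list appear as C4-O2 with a bond order of 1.06 and O3-C7 with a bond order of 1.30. For the bonds that break, the same structure has N9-H9 with a bond order of 0.51 and N8-H8 with a bond order of 0.14.

How long are those two breaking bonds? Take N9-H9. The computed reactant has N9-H9 of length 1.03 Å at the path's start, and the saddle point has N9-H9 measuring 1.23 Å in the transition state. The guess of 1.12 Å for N9-H9 turned out 0.11 Å too short.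

Then N8-H8. The computed reactant has N8-H8 measuring 1.05 Å in the path's first minimum, and the saddle point has N8-H8 measuring 1.62 Å at the saddle point. The forecast of 1.25 Å for N8-H8 ended up 0.37 Å too short. The potential was fitted to ωB97M-V/def2-TZVPD. A fit to DFT on like steps lowered the energy of the saddle point by three tenths of a kcal/mol. A hydrogen bond that is not drawn joins a hydroxyl hydrogen of the substrate to O3 at the start.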